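I start with what is drawn. One partner is `O=CO`, labelled `O[CH:3]=[O:1]`. C3 carries a hydrogen, a hydroxyl group and the doubly bonded O1. The other partner is `C=C(C)N`, labelled `C[C:8](N)=[CH2:7]`. C8 carries a methyl group and an amino group. C7 is a bare methylene end. The product is `C[C@@:8]1(N)[CH2:7][C@H:3](O)[O:1]1`, a ring of four atoms: C7, C3, O1 and C8.

Now the bonds. C7-C3 forms. C8-O1 forms. C8-C7 drops to a single bond. C3-O1 drops to a single bond. The reacting atoms themselves make the four-membered ring at the transition state.

What would one expect from the structures alone? The forecaster reasoned that the amino group on C8 pushes electron density onto C7. It reasoned that C3 is the electrophilic carbon and that O1 takes up negative charge when the carbonyl double bond opens. The forecaster expected C7 to attack C3 first, and it expected O1 to collapse onto C8 afterwards. The forecaster thought that no solvent would steady the charge-separated region, so it expected a single transition state but a path with two recognisable stages. The forecaster judged that one bond would be largely made at the saddle point while the ring would still be unfinished, so it expected a central transition state. The forecaster argued that the acid carbonyl should be a weak electrophile, and it expected a costly climb.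

Now I walk the path. I fix my terms. For the bonds, the bond orders are of Wiberg's kind, in the IAO basis and the charges are IAO charges. For the energies, unless something else is named, an energy here is an electronic energy at B3LYP-D3(BJ)/def2-SVP in the gas phase, and a barrier is counted from the complex of the two partners.

I look at the start of the stretch. Where do the two carbon ends stand, and where is O1 relative to C8? The calculation gives that at 4% of the stretch of the path in which the bonds change the electronic energy at B3LYP-D3(BJ)/def2-SVP in the gas phase is 13.2 kcal/mol above the complex of the two partners, with C7-C3 at 2.35 Å (bond order 0.11), C8-O1 at 2.65 Å (0.02).

Next I go to the top. What do the same two contacts look like there? By the calculation, at 52% of that stretch the energy is 38.4 kcal/mol, with C7-C3 at 1.67 Å (bond order 0.75), C8-O1 at 2.28 Å (0.17).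

Where is that top on the path? On the position: the blind forecast that the transition state would be central holds: judged by how far the bond changes have come, the transition state is central.

Which contact changes when? On the sequence: the forecast that C7-C3 would change before C8-O1 along the path holds: along the path C8-O1 lags behind C7-C3.

Does the path split into parts? On its shape: the forecast that the path would run in two stages does not hold: the path runs in one stage.

Now the height. The calculation gives a barrier of 38.4 kcal/mol in electronic energy above the complex of the two partners at B3LYP-D3(BJ)/def2-SVP in the gas phase. On the same geometries the calculation also gives a barrier of 36.4 kcal/mol in electronic energy above the complex of the two partners at ωB97M-V/def2-TZVP//B3LYP-D3(BJ)/def2-SVP in the gas phase. On the height: the blind forecast of 29.0 kcal/mol for the barrier in electronic energy above the complex of the two partners at B3LYP-D3(BJ)/def2-SVP in the gas phase came out 9.4 kcal/mol too low.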